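What can be trusted before any number arrives? Only the structures as drawn. The reactant is `NC[N:1]([NH-:10])[C-:6]([N+:2]#[NH+:5])[NH2:9]`, the product `[H]/[N:5]=[N:2]/[C:6](=[N:9]\[H])[N:1](CN)[NH2:10]`. At the centre stands C6, drawn with a negative formal charge. It carries three nitrogen neighbours: N9, an amino nitrogen that holds H9; N2, which is drawn with a triple bond to N5 and with positive formal charges on both atoms; and N1. N1 in turn bears an aminomethyl group and the nitrogen N10, which is drawn with one hydrogen and a negative formal charge. So the hydrogen H9 sits on N9, and the atom that takes it up, N10, stands three bonds away through C6 and N1.

In the product the former H9 is found on N10. The bond N10-H9 forms, and the bond N9-H9 breaks. In the drawing C6-N9 rises to a double bond, N2-N5 drops from a triple to a double bond, and all formal charges are gone. The aminomethyl group on N1 is the same on both sides.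

A drawing says nothing about distances or energies, and that leaves several things open. How far apart are N10 and H9 where the bond changes begin? Where on the path does the transition state lie, and how high? Does the hydrogen travel in one stage or with a pause on the way? Which of the two bonds to H9 has come further at the top?

Two conventions have to be fixed, or the numbers mean nothing. For the bonds, charges are IAO charges and bond orders are Wiberg bond orders in the IAO basis. For the energies, the level is B3LYP-D3(BJ)/def2-SVP in the gas phase and the energies are given in electronic energy, unless something else is named; a barrier is counted from the minimum at the reactant end of the path.

Now the reactant end of the path, and there the thing to look at is H9 between its two nitrogens. In the calculation, 1% into the stretch of the path in which the bonds change, the electronic energy at B3LYP-D3(BJ)/def2-SVP in the gas phase stands at 4.3 kcal/mol above the minimum at the reactant end of the path; N10-H9 is 1.92 Å long (bond order 0.08), N9-H9 is 1.03 Å long (0.83).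

The next thing to know is the position of the top. The computed path says that the transition state comes at 37% of the stretch of the path in which the bonds change. A position along a path is one measure; the bonds themselves are another, and judged by how far the bond changes have come, the transition state is central. What about the two bonds to H9 at that place? Here N9-H9 and N10-H9 are about equally far along at the transition state. On the shape of the whole event, along the path the bonds change in one stage.

How high is the top? The path's own level yields a barrier of 12.9 kcal/mol in electronic energy above the minimum at the reactant end of the path at B3LYP-D3(BJ)/def2-SVP in the gas phase. A sceptic asks for a second opinion on the same geometry, and this comes out as a barrier of 11.3 kcal/mol in electronic energy above the minimum at the reactant end of the path at ωB97M-V/def2-TZVP//B3LYP-D3(BJ)/def2-SVP in the gas phase.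

What remains is the product end, where the question is again where H9 stands between N10 and N9, and what the energy has become. At that end, 100% into the stretch of the path in which the bonds change, the electronic energy at B3LYP-D3(BJ)/def2-SVP in the gas phase stands at 7.3 kcal/mol below the minimum at the reactant end of the path; N10-H9 is 1.03 Å long (bond order 0.86), N9-H9 is 2.01 Å long (0.05).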